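How high is the barrier of the step `C=C[C:3](C(=O)OC)=[N+:2]=[N-:8].c1coc([C:1]#[CH:6])c1>>C=C[C@@:3]1(C(=O)OC)[N:2]=[N:8][CH:6]=[C:1]1c1ccco1`, when one saddle point can be quoted as several different numbers?

Let us begin with the drawing. C3, the diazo carbon, carries a vinyl group and the ester group, and it is bonded to N2, with N8 at the end of the chain. In the alkyne, C1 bears the furan ring and C6 bears only a hydrogen. Two bonds form, C3-C1 and N8-C6, and a ring of five atoms closes. C3-N2 drops to a single bond. C1-C6, a triple bond as drawn, is a double bond in the product.

The step drawn here, read from left to right, is a 1,3-dipolar cycloaddition of a diazo compound to an alkyne.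

Before any calculation, a forecaster looked at these structures. The forecaster reasoned that the ester group on C3 would make the diazo compound a reactive, electron-poor partner. It reasoned that the furan ring would donate into the alkyne, so the pair should be well matched. It also reasoned that trading pi bonds and a dipole for sigma bonds should make the step strongly exothermic. The forecaster judged that the quaternary carbon in the product would temper that gain. The forecaster concluded with one guess for the barrier and one for the reaction energy.

Now for the numbers, and a number needs a convention first. The level is ωB97M-V/def2-TZVP//B3LYP-D3(BJ)/def2-SVP in the gas phase, the energies are given in electronic energy and a barrier is counted from the separated molecules, unless something else is named. On that footing the calculation gives a barrier of 20.1 kcal/mol above the separated molecules, in electronic energy at ωB97M-V/def2-TZVP//B3LYP-D3(BJ)/def2-SVP in the gas phase. The blind forecast of 14.0 kcal/mol for the barrier in electronic energy above the separated molecules at ωB97M-V/def2-TZVP//B3LYP-D3(BJ)/def2-SVP in the gas phase turned out 6.1 kcal/mol too low.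

Everything that comes next belongs to the same saddle point, and only the kind of energy changes. Zero-point energy comes first, with a barrier of 20.7 kcal/mol above the separated molecules, in electronic energy with zero-point energy at ωB97M-V/def2-TZVP//B3LYP-D3(BJ)/def2-SVP in the gas phase. Enthalpy is next, at a barrier of 20.4 kcal/mol above the separated molecules, in enthalpy at ωB97M-V/def2-TZVP//B3LYP-D3(BJ)/def2-SVP in the gas phase.

The free energy of activation is the difference in free energy between the transition state and the separated starting molecules, the quantity that governs the rate of a step. For this step the computed value is a barrier of 33.4 kcal/mol above the separated molecules, in free energy (harmonic, 1 atm) at ωB97M-V/def2-TZVP//B3LYP-D3(BJ)/def2-SVP in the gas phase. The treatment of the low modes brings a barrier of 34.7 kcal/mol above the separated molecules, in free energy (low modes after Grimme, 1 atm) at ωB97M-V/def2-TZVP//B3LYP-D3(BJ)/def2-SVP in the gas phase. The standard state is the last thing to vary. Its change gives a barrier of 31.5 kcal/mol above the separated molecules, in free energy (harmonic, 1 M) at ωB97M-V/def2-TZVP//B3LYP-D3(BJ)/def2-SVP in the gas phase with the harmonic treatment. With the low modes treated as above, the same change gives a barrier of 32.8 kcal/mol above the separated molecules, in free energy (low modes after Grimme, 1 M) at ωB97M-V/def2-TZVP//B3LYP-D3(BJ)/def2-SVP in the gas phase.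

Finally, consider where the step leads. The path ends with a reaction energy of -38.6 kcal/mol between the minima at the two ends of the path, in electronic energy at ωB97M-V/def2-TZVP//B3LYP-D3(BJ)/def2-SVP in the gas phase. The geometry level has a reaction energy of -34.2 kcal/mol between the minima at the two ends of the path, in electronic energy at B3LYP-D3(BJ)/def2-SVP in the gas phase. The step also has a reaction energy of -45.5 kcal/mol between the separate, relaxed molecules of the two sides, in electronic energy at ωB97M-V/def2-TZVP//B3LYP-D3(BJ)/def2-SVP in the gas phase. The blind forecast of -40.0 kcal/mol for the reaction energy in electronic energy between the separate, relaxed molecules of the two sides at ωB97M-V/def2-TZVP//B3LYP-D3(BJ)/def2-SVP in the gas phase turned out 5.5 kcal/mol too high.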